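Bonds to make and break, in the propyl member as drawn, `CCC[Si-:2](CCC)[S@H+:6]CC>>CCC[SiH:2](CCC)[S:6]CC`: Si2-H6 forms, S6-H6 breaks. H6 moves from S6 to Si2, and the formal charges on both atoms are gone in the product. The partner member is `CC[SH+:6][Si-:2](c1cccnc1)c1cccnc1`, going to `CC[S:6][SiH:2](c1cccnc1)c1cccnc1`. S6 keeps its ethyl group in both members, and H6 is there in both. What is swapped is the pair of groups on Si2: two propyl groups in one member, two 3-pyridyl groups in the other. The change sits directly on a reacting atom, Si2, the one that takes up H6.

What does this swap do to the barrier? Does the transfer of H6 look alike at the two saddle points? Where does each member end up?

Convention for everything that comes next: unless the sentence names something else, read every energy as electronic energy at ωB97M-V/def2-TZVP on geometries from B3LYP-D3(BJ)/def2-SVP in the gas phase and every barrier as measured from the reactant at its lowest located minimum. Taking the swap at Si2 as the one variable, from the 3-pyridyl member to the propyl member the barrier in electronic energy above the reactant at its lowest located minimum at ωB97M-V/def2-TZVP//B3LYP-D3(BJ)/def2-SVP in the gas phase goes down by 2.4 kcal/mol, from 17.2 kcal/mol to 14.8 kcal/mol.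

Now the saddle points. The varied groups sit on Si2, and the bond to ask about is Si2-H6: how far has it come, and how far has S6-H6 gone? For how far a bond has come, the bond orders are of Wiberg's kind, in the IAO basis, at B3LYP-D3(BJ)/def2-SVP. At the transition state of the 3-pyridyl member, Si2-H6 and S6-H6 are about equally far along. Then the other member: at the transition state of the propyl member, Si2-H6 and S6-H6 are about equally far along. Along the path, the transition state is central in both members. Side by side, the two members are about the same in the mean share of their change in bond order that the two forming and breaking bonds have made, the share of its change in bond order that Si2-H6 has made, the share of its change in bond order that S6-H6 has made and the synchronicity, all at the transition state.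

Where does the step end? The reaction energy in electronic energy between the reactant and the product, each at its lowest located minimum at ωB97M-V/def2-TZVP//B3LYP-D3(BJ)/def2-SVP in the gas phase for the propyl member, -55.2 kcal/mol, is lower than that for the 3-pyridyl member, -48.8 kcal/mol.

Does the gap in barriers carry over to the level used for the geometries? The barrier in electronic energy above the reactant at its lowest located minimum at B3LYP-D3(BJ)/def2-SVP in the gas phase for the 3-pyridyl member, 14.9 kcal/mol, is higher than that for the propyl member, 11.8 kcal/mol.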